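How high is the barrier of the step `c1ccc([C:5]#[N+:8][S-:1])cc1.CC(C)(C)[C:7]#[CH:9]>>CC(C)(C)[c:7]1[s:1][n:8][c:5](-c2ccccc2)[cH:9]1`, and how does the quoted number depend on the kind of energy and the level?

The phenyl ring sits on C5, which is bonded to N8. N8 carries a formal positive charge and is bonded to S1, which carries a formal negative charge. On the alkyne, C7 bears the tert-butyl group and C9 bears a hydrogen. The new bonds are C5-C9 and S1-C7. The product is a five-membered ring of sulfur, nitrogen and three carbons.

As drawn, from left to right, this step is a 1,3-dipolar cycloaddition of a nitrile sulfide to an alkyne.

The forecaster judged this dipole to be a high-energy species with a small frontier-orbital gap. The forecaster expected a quick addition from that gap. The forecaster reasoned that the step would trade a carbon-carbon pi bond and the weak pi system of the dipole for two new sigma bonds and an aromatic ring. It expected the step to run strongly downhill. It thought a weak carbon-sulfur bond would trim that release.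

For the height itself, unless something else is named, barriers are counted from the separated molecules and given in electronic energy, in the gas phase, at ωB97M-V/def2-TZVP//B3LYP-D3(BJ)/def2-SVP. The calculation finds an 11.4 kcal/mol barrier at ωB97M-V/def2-TZVP//B3LYP-D3(BJ)/def2-SVP in the gas phase, in electronic energy, above the separated molecules. Concerning that height, the blind forecast of 10.0 kcal/mol for the barrier in electronic energy above the separated molecules at ωB97M-V/def2-TZVP//B3LYP-D3(BJ)/def2-SVP in the gas phase proved 1.4 kcal/mol too low, which counts as a hit.

The first added term brings an 11.8 kcal/mol barrier at ωB97M-V/def2-TZVP//B3LYP-D3(BJ)/def2-SVP in the gas phase, in electronic energy with zero-point energy, above the separated molecules. Next comes an 11.7 kcal/mol barrier at ωB97M-V/def2-TZVP//B3LYP-D3(BJ)/def2-SVP in the gas phase, in enthalpy, above the separated molecules. One step on stands a 23.1 kcal/mol barrier at ωB97M-V/def2-TZVP//B3LYP-D3(BJ)/def2-SVP in the gas phase, in free energy (harmonic, 1 atm), above the separated molecules. Changing the standard state gives a 21.2 kcal/mol barrier at ωB97M-V/def2-TZVP//B3LYP-D3(BJ)/def2-SVP in the gas phase, in free energy (harmonic, 1 M), above the separated molecules.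

The treatment of low modes after Grimme gives each vibration an entropy between that of a harmonic oscillator and that of a free rotor, closer to the rotor the softer the vibration, while zero-point energy and enthalpy stay harmonic. With that treatment the calculation arrives at a 24.2 kcal/mol barrier at ωB97M-V/def2-TZVP//B3LYP-D3(BJ)/def2-SVP in the gas phase, in free energy (low modes after Grimme, 1 atm), above the separated molecules. Its counterpart for the other standard state is a 22.3 kcal/mol barrier at ωB97M-V/def2-TZVP//B3LYP-D3(BJ)/def2-SVP in the gas phase, in free energy (low modes after Grimme, 1 M), above the separated molecules.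

The level of theory comes next. Keeping the structures of the saddle point and of the minima on both sides as B3LYP-D3(BJ)/def2-SVP gave them, the barrier in electronic energy above the separated molecules in the gas phase is 6.6 kcal/mol at B3LYP-D3(BJ)/def2-SVP, 11.0 kcal/mol at M06-2X/6-31G(d), 13.1 kcal/mol at M06-2X/def2-TZVP, 6.2 kcal/mol at PBE0-D3(BJ)/def2-SVP and 11.4 kcal/mol at ωB97M-V/def2-TZVP. Set against the geometry's own level, going from B3LYP-D3(BJ)/def2-SVP to M06-2X/6-31G(d)//B3LYP-D3(BJ)/def2-SVP, in electronic energy in the gas phase, raises the barrier, counted from the separated molecules, by 4.4 kcal/mol. In the same comparison, going from B3LYP-D3(BJ)/def2-SVP to M06-2X/def2-TZVP//B3LYP-D3(BJ)/def2-SVP, in electronic energy in the gas phase, raises the barrier, counted from the separated molecules, by 6.5 kcal/mol. Finally, going from B3LYP-D3(BJ)/def2-SVP to PBE0-D3(BJ)/def2-SVP//B3LYP-D3(BJ)/def2-SVP, in electronic energy in the gas phase, moves the barrier, counted from the separated molecules, by 0.4 kcal/mol: the two values count as about the same.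

The last question is where the step leads. The step has a reaction energy of -73.2 kcal/mol at B3LYP-D3(BJ)/def2-SVP in the gas phase, in electronic energy, between the minima at the two ends of the path. It has a reaction energy of -80.4 kcal/mol at ωB97M-V/def2-TZVP//B3LYP-D3(BJ)/def2-SVP in the gas phase, in electronic energy, between the minima at the two ends of the path. It shows a reaction energy of -86.0 kcal/mol at ωB97M-V/def2-TZVP//B3LYP-D3(BJ)/def2-SVP in the gas phase, in electronic energy, between the separate, relaxed molecules of the two sides. The blind forecast of -60.0 kcal/mol for the reaction energy in electronic energy between the separate, relaxed molecules of the two sides at ωB97M-V/def2-TZVP//B3LYP-D3(BJ)/def2-SVP in the gas phase proved 26.0 kcal/mol too high.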